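Groups at the reacting atoms, straight off the drawing: `C[C:7](C)=[N+:2]=[N-:1].CS(=O)(=O)[C:6](C)=[CH2:4]>>CS(=O)(=O)[C@:6]1(C)[C:7](C)(C)[N:2]=[N:1][CH2:4]1`. As drawn, from left to right, this step is a 1,3-dipolar cycloaddition of a diazo compound to an alkene.

In the diazo compound, C7 carries two methyl groups and no hydrogen. From C7 the chain runs to N2, which has the formal positive charge, and on to the terminal N1, which has the formal negative charge. N1 carries no substituent at all. In the alkene, the double bond joins C6 and C4. C6 carries a methyl group and a methylsulfonyl group, attached through sulfur, and no hydrogen. C4 is a methylene end with two hydrogens. All the substituents of the alkene therefore sit at one of its two carbons, and the sulfur, with its two oxygens and its own methyl group, stands directly on a reacting atom.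

Now the bonds. Two bonds form. C7-C6 forms between the carbon with the two methyl groups and the carbon with the sulfonyl group. N1-C4 forms between the terminal nitrogen and the methylene end. C7-N2 drops to a single bond. C6-C4 drops to a single bond. N2-N1 is drawn double on both sides of the arrow. No hydrogen changes its atom in this step.

New in the product is a ring of five atoms, closed through C6, C7, N2, N1 and C4, and the formal charges are gone. C6 is drawn as a stereocentre with one defined configuration, bearing the methyl and methylsulfonyl groups on the ring.

Gas phase, electronic energies, barriers from the complex of the two partners; the geometries come from B3LYP-D3(BJ)/def2-SVP. From the separated molecules this step's barrier at B3LYP-D3(BJ)/def2-SVP reads 0.8 kcal/mol; they first bind to a complex 12.4 kcal/mol below them, and from that complex the barriers here are counted. The depth of the complex is no sharp number here: in a double-zeta basis close partners borrow each other's basis functions, and that lowers both the complex and the transition state by a few kcal/mol against the separated molecules. Between B3LYP-D3(BJ)/def2-SVP and ωB97M-V/def2-TZVP this step's barrier moves by +1.3 kcal/mol: from 13.2 kcal/mol to 14.5 kcal/mol. Of its class 674 steps are computed alike: for them that move has a median of +2.0 kcal/mol, and eight of ten lie between +1.0 kcal/mol and +3.0 kcal/mol: this step lies inside that span. The barrier at B3LYP-D3(BJ)/def2-SVP with the class's median added came within 1.0 kcal/mol of the barrier at ωB97M-V/def2-TZVP in eight of ten or more of these steps: allow for as much on a next step of the class. For this step the sum is 15.2 kcal/mol and the barrier at ωB97M-V/def2-TZVP 14.5 kcal/mol: 0.7 kcal/mol apart, within the allowance; taken as it is, the barrier at B3LYP-D3(BJ)/def2-SVP misses that at ωB97M-V/def2-TZVP by 1.3 kcal/mol; this step is itself among the 674 steps counted.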